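Look at what sits on the reacting atoms in `O=c1o[cH:7][cH:5][cH:2][c:8]1C(F)(F)F.COB(OC)[C:4]#[CH:1]>>COB(OC)[C:4]1=[CH:1][C@:8]2(C(F)(F)F)C(=O)O[C@H:7]1[CH:5]=[CH:2]2`. In the six-membered ring of the pyrone, C8 carries the trifluoromethyl group and is joined to the carbonyl carbon of the ring. C7 carries a hydrogen and is joined to the ring oxygen. Between these two termini lie C2 and C5, each with its own hydrogen. On the alkyne, C4 carries the boron with its two methoxy groups, and C1 carries a hydrogen.

As drawn, from left to right, this step is a Diels-Alder reaction of a 2-pyrone with an alkyne.

We read two bonds that form, C8-C1 and C7-C4, and none that breaks. In the drawing, C2-C5 rises to a double bond, while C8-C2 and C5-C7 drop to single bonds and C1-C4 drops from a triple to a double bond. C8 and C7 become bridgeheads, linked by the carbonyl carbon and the ring oxygen.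

Now let us follow a forecaster who saw only these structures. The forecaster reasoned that nothing broke here, so the step should run in one stage with no intermediate. The forecaster reasoned that the ester carbonyl and the trifluoromethyl group left the pyrone electron-poor, and that the boron drew density away from C1. The forecaster judged the partners mismatched, and it expected that mismatch to show in the barrier. It thought that C8 would be reluctant to meet C1, with the trifluoromethyl group on it and the carbonyl beside it. It expected C7 to pair well with C4 through the partial positive character beside the ring oxygen, so C7-C4 should change before C8-C1. The forecaster concluded that the two forming bonds would give a central transition state.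

Now we walk the path, and we need our conventions on the board. What follows is electronic energy at B3LYP-D3(BJ)/def2-SVP in the gas phase wherever nothing else is named, with each barrier counted from the complex of the two partners. By bond order is meant the Wiberg bond order in the IAO basis, by charge the IAO charge.

Take the two forming bonds, C8-C1 and C7-C4: at 24% of the stretch of the path in which the bonds change the electronic energy at B3LYP-D3(BJ)/def2-SVP in the gas phase is 19.6 kcal/mol above the complex of the two partners, with C8-C1 at 2.36 Å (bond order 0.15), C7-C4 at 2.48 Å (0.12).

Where does the transition state lie? The transition state comes at 45% of the stretch of the path in which the bonds change. The blind forecast that the transition state would be central does not hold: the two forming bonds have made 37% of their change in bond order at the transition state, on average: by that measure (under 40% early, over 60% late) it is early; where it lies on the way, in per cent of the stretch, is another measure.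

How high is that saddle point? The calculation finds a barrier of 26.3 kcal/mol in electronic energy above the complex of the two partners at ωB97M-V/def2-TZVP//B3LYP-D3(BJ)/def2-SVP in the gas phase. The path's own energies give a barrier of 24.7 kcal/mol in electronic energy above the complex of the two partners at B3LYP-D3(BJ)/def2-SVP in the gas phase. The blind forecast of 22.0 kcal/mol for the barrier in electronic energy above the complex of the two partners at B3LYP-D3(BJ)/def2-SVP in the gas phase lies 2.7 kcal/mol under the calculated value.

Do C8-C1 and C7-C4 change together or one after the other? The blind forecast that C7-C4 would change before C8-C1 along the path stays open: the calculation does not settle it.

As for the profile, the forecast that the path would run in one stage holds: the path runs in one stage.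

We return to C8-C1 and C7-C4 on the far side of the saddle point: at 96% of the stretch of the path in which the bonds change the electronic energy at B3LYP-D3(BJ)/def2-SVP in the gas phase is 9.2 kcal/mol below the complex of the two partners, with C8-C1 at 1.64 Å (bond order 0.90), C7-C4 at 1.63 Å (0.90). At 96% of that stretch the path is not yet at its end: the energy there lies 15.4 kcal/mol above the minimum at the product end of the path. The calculation gives a -24.6 kcal/mol reaction energy in electronic energy between the minima at the two ends of the path at B3LYP-D3(BJ)/def2-SVP in the gas phase.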